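Notes to self on a hydrogen shift in a five-membered ring. What the forecaster could see: the two drawn structures, the list of bonds that change, the method and the medium. What it could not see: any energy, length or bond order from the calculation.

The structures first. The reactant is `N[c:8]1[cH:7][cH:1]c(O)[nH]1`, a five-membered ring with an amino group on C8 and a hydroxyl group on the carbon at the other side of the ring nitrogen. The labelled reaction is `N[c:8]1[nH]c(O)[cH:1][cH:7]1>>N[C@@H:8]1N[C+](O)[CH:1]=[C-:7]1`. H7 starts on C7, the ring carbon next to C8. C7-H7 breaks and C8-H7 forms. In the product `N[C@H:8]1[C-:7]=[CH:1][C+](O)N1` C8 carries four substituents, C7 is drawn with a formal negative charge, and the carbon that bears the hydroxyl group is drawn with a formal positive charge. The reacting atoms H7, C7 and C8 make a ring of three atoms at the transition state.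

Now the forecast. The forecaster reasoned that the product should lie high above the reactant, since the ring would give up its cyclic conjugation and would end up with separated charges. It reasoned that the lone pairs on the amino group, the hydroxyl group and the ring nitrogen would help the positive end (mistakenly for the amino group, which the saturated C8 cuts off from that end), while the negative centre at C7 was expected to get only a little help from the neighbouring double bond. For a step with such a costly product the forecaster expected a transition state that looks like the product. H7 should then bridge the two carbons, and the forecaster expected the new bond to C8 to be the shorter one and the old bond to C7 the stretched one. The forecaster argued that a hydrogen shift between neighbouring carbons on one side of the ring would be disfavoured by its orbitals, so that the barrier should stand above that of ordinary hydrogen transfers, but the premise is mistaken: this shift is allowed by orbital symmetry. The forecaster combined this supposed penalty with the cost of the product to guess its barrier.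

On to the calculation, geometry first. The bridged saddle point shows lengths of 1.25 Å for C8-H7 and 1.42 Å for C7-H7 at the transition state. For reference, the calculation gives C7-H7 at 1.09 Å at the reactant end of the path, and it gives C8-H7 at 1.11 Å at the product end of the path. A convention before the bond orders: by bond order is meant the Wiberg bond order in the IAO basis, by charge the IAO charge, at B3LYP-D3(BJ)/def2-SVP. At the saddle point the calculation gives a C8-H7 bond order of 0.54 at the transition state and a C7-H7 bond order of 0.35. As for progress, on average the two forming and breaking bonds stand at 62% of their change in bond order. On the sequence, C7-H7 and C8-H7 are about equally far along at the transition state, and along the path the bonds change in one stage. The charge on the carbon that H7 leaves goes from a charge of -0.23 e on C7 at the reactant end of the path to a charge of -0.35 e on C7 at the transition state.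

A convention before the energies: unless something else is named, an energy here is an electronic energy at ωB97M-V/def2-TZVP on geometries from B3LYP-D3(BJ)/def2-SVP in the gas phase, and a barrier is counted from the minimum at the reactant end of the path. For the product the calculation gives a reaction energy of 52.3 kcal/mol in electronic energy between the minima at the two ends of the path at ωB97M-V/def2-TZVP//B3LYP-D3(BJ)/def2-SVP in the gas phase. For the climb to the saddle point it gives a barrier of 65.8 kcal/mol in electronic energy above the minimum at the reactant end of the path at ωB97M-V/def2-TZVP//B3LYP-D3(BJ)/def2-SVP in the gas phase.

The verdicts, item by item. On the forming bond: the blind forecast of 1.28 Å for C8-H7 at the transition state came out 0.03 Å too long, which counts as a hit. On the breaking bond: the forecast of 1.38 Å for C7-H7 came out 0.04 Å too short, which counts as a hit. On the position of the saddle point: the blind forecast that the transition state would be late holds: this is a late transition state. On the energy: the blind forecast of 75.0 kcal/mol for the barrier in electronic energy above the minimum at the reactant end of the path at ωB97M-V/def2-TZVP//B3LYP-D3(BJ)/def2-SVP in the gas phase came out 9.2 kcal/mol too high.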